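The forecaster in this case could see the two structures, the bonds that change, the level, the medium and what was asked of it; it could see no number of the calculation. You now get the same view, so look at the drawing: `C/[N+:7]([CH2-:1])=[CH:9]/c1ccc(F)cc1.Cl[C:6]#[CH:8]>>C[N:7]1[CH2:1][CH:8]=[C:6](Cl)[C@H:9]1c1ccc(F)cc1`.

As drawn, from left to right, this step is a 1,3-dipolar cycloaddition of an azomethine ylide to an alkyne.

Partner A is `[CH2-:1]/[N+:7](C)=[CH:9]\c1ccc(F)cc1`, which bears C1, N7 and C9, and partner B is `[CH:8]#[C:6]Cl`, which bears C6 and C8. What can you read off the drawing alone? N7 carries a methyl group and stands between C1, a methylene end, and C9, which bears an aryl ring with a fluorine on it. On the other side, C6 bears the chlorine and C8 bears a hydrogen. Two new bonds form, C9-C6 and C1-C8, while C9-N7 drops to a single bond and C6-C8 drops from a triple to a double bond. The product holds a five-membered ring.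

What would somebody make of that with no computer at hand? The forecaster reasoned that the barrier would come from the cost of bending partner B out of its straight line and reshaping partner A, set against the gain from the two growing bonds. It judged that the two ends of partner A would behave differently. C1 should hold the largest share of the filled frontier orbital of partner A, and C8 should carry the larger lobe of the empty orbital of partner B. The forecaster reasoned that the chlorine would polarize the triple bond toward C8. The forecaster concluded that C1-C8 should be the shorter of the two forming bonds at the transition state. The aryl ring on C9 was thought to draw charge away from that end, so C9-C6 should stay the longer one. The forecaster also reasoned that a strongly exergonic step should reach its saddle point early, with long forming bonds.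

Now to the calculation. The setting, unless another is named: free energy (low modes after Grimme, 1 atm), ωB97M-V/def2-TZVP//B3LYP-D3(BJ)/def2-SVP, the gas phase, with a barrier measured from the complex of the two partners.

How high is the climb from the complex to the saddle point? In the calculation, level after level on the same structures (the saddle point and the minima on both sides, from B3LYP-D3(BJ)/def2-SVP), the barrier in free energy (low modes after Grimme, 1 atm) above the complex of the two partners in the gas phase reads 6.2 kcal/mol at B3LYP-D3(BJ)/def2-SVP, 5.2 kcal/mol at PBE0-D3(BJ)/def2-SVP, 6.2 kcal/mol at PBE0-D3(BJ)/def2-TZVP, 7.4 kcal/mol at ωB97X-D/def2-SVP and 7.1 kcal/mol at ωB97M-V/def2-TZVP. The blind forecast of 16.0 kcal/mol for the barrier in free energy (low modes after Grimme, 1 atm) above the complex of the two partners at ωB97M-V/def2-TZVP//B3LYP-D3(BJ)/def2-SVP in the gas phase lies 8.9 kcal/mol over the calculated value.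

Next, the geometry of that saddle point. The optimised structure has C9-C6 measuring 2.55 Å at the transition state. For this bond, the forecast of 2.50 Å for C9-C6 is 0.05 Å shorter than the calculated value and counts as a hit. The other forming bond comes with C1-C8 measuring 2.51 Å. The forecast of 2.25 Å for C1-C8 is 0.26 Å shorter than the calculated value. Side by side, C9-C6 at the transition state, 2.55 Å, is longer than C1-C8, 2.51 Å. The finished ring has C9-C6 measuring 1.52 Å at the product end of the path and C1-C8 measuring 1.50 Å.

What do the partners pay to reach that geometry? The electronic distortion energy of partner A at B3LYP-D3(BJ)/def2-SVP in the gas phase, 4.6 kcal/mol, is smaller than that of partner B, 8.1 kcal/mol. The meeting itself brings an electronic interaction energy of -13.9 kcal/mol between the two distorted partners at the transition state at B3LYP-D3(BJ)/def2-SVP in the gas phase.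

Now the orbitals, partner by partner. Partner A offers the HOMO of partner A at -4.4 eV at B3LYP-D3(BJ)/def2-SVP and the LUMO of partner A at -1.0 eV at B3LYP-D3(BJ)/def2-SVP. Partner B offers the HOMO of partner B at -7.5 eV at B3LYP-D3(BJ)/def2-SVP and the LUMO of partner B at 0.9 eV at B3LYP-D3(BJ)/def2-SVP. Pair them across, and the gap from the HOMO of partner B to the LUMO of partner A at B3LYP-D3(BJ)/def2-SVP, 6.5 eV, is larger than the gap from the HOMO of partner A to the LUMO of partner B at B3LYP-D3(BJ)/def2-SVP, 5.4 eV.

Does any charge cross between the two? You need one definition here: by bond order is meant the Wiberg bond order in the IAO basis, by charge the IAO charge, at B3LYP-D3(BJ)/def2-SVP. Partner A has given up 0.15 e of charge at the transition state, and partner B has taken up 0.15 e of charge at the transition state.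

And what waits beyond the saddle point? The step closes with a -83.6 kcal/mol reaction energy in free energy (low modes after Grimme, 1 atm) between the minima at the two ends of the path at ωB97M-V/def2-TZVP//B3LYP-D3(BJ)/def2-SVP in the gas phase.

That leaves one question: how far have the bonds come when the system crosses the saddle point? The forming bonds carry a bond order of 0.17 for C9-C6 at the transition state and a bond order of 0.20 for C1-C8. The bonds of the old frame stand at a bond order of 1.29 for C9-N7, a bond order of 2.61 for C6-C8 and a bond order of 1.36 for C1-N7. In terms of progress, C9-C6 stands at 16% of its change in bond order, and C1-C8 stands at 18% of its change in bond order. On average the two forming bonds stand at 17% of their change in bond order. C1-C8 and C9-C6 are about equally far along at the transition state, with a synchronicity of 0.93 at the transition state. The path has a single stage. On the look of the saddle point, the blind forecast that the transition state would be early holds: the saddle point is early.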